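Bonds to make in `C/[N:2]=[N+:5](\C)[N-:1]C(=O)C(F)F.[CH:6]#[CH:7]>>C[N:2]1[N:5](C)[N:1](C(=O)C(F)F)[CH:7]=[CH:6]1`: N2-C6 and N1-C7. As drawn, from left to right, this step is a 1,3-dipolar cycloaddition of an azimine to an alkyne. Two bonds form and none breaks outright. On the left, the azimine `C/[N:2]=[N+:5](\C)[N-:1]C(=O)C(F)F` is an open chain of three nitrogens, N2, N5 and N1. N5 is the middle atom and carries the formal positive charge; N1 is an end atom and carries the formal negative charge. N2-N5 is drawn as a double bond and N5-N1 as a single bond. N2 bears a methyl group, N5 bears another methyl group, and N1 bears a difluoroacetyl group, attached through its carbonyl carbon. The partner `[CH:6]#[CH:7]` is ethyne: C6 and C7 are joined by a triple bond, with one hydrogen on each. On the right, `C[N:2]1[CH:6]=[CH:7][N:1](C(=O)C(F)F)[N:5]1C` is a single neutral molecule built on a ring of five atoms, three nitrogens and two carbons, in the order N2, N5, N1, C7, C6. It has no formal charges. N2-N5 drops to a single bond, and C6-C7 drops to a double bond. Each reaction energy is taken between the separate, relaxed molecules of the two sides; electronic energies in the gas phase are used throughout; the geometries come from B3LYP-D3(BJ)/def2-SVP and stay the same at both levels. This step's reaction energy is -60.8 kcal/mol at M06-2X/def2-TZVP and -62.3 kcal/mol at ωB97M-V/def2-TZVP, a shift of -1.5 kcal/mol. For this class (413 counted steps), the median shift is -2.8 kcal/mol and eight of ten fall between -3.7 kcal/mol and -1.8 kcal/mol; among those counted, this step lies over that span. For a further step of this class, take 2.8 kcal/mol off the value at M06-2X/def2-TZVP, and the result estimates its reaction energy at ωB97M-V/def2-TZVP, with a margin of 1.0 kcal/mol (how far the span above reaches from its median); it is the shift's spread that the margin measures: how near either level comes to the true value is another matter. Worked on this step, -60.8 kcal/mol less 2.8 kcal/mol makes -63.6 kcal/mol; the value computed at ωB97M-V/def2-TZVP is -62.3 kcal/mol; the difference, 1.3 kcal/mol, is outside the margin.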